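In `COC(=O)[N-:1][N+:9](C)=[CH2:8].Br[C:4]#[CH:6]>>COC(=O)[N:1]1[N:9](C)[CH2:8][C:4](Br)=[CH:6]1`, a methoxycarbonyl group sits on N1, a methyl group on N9 and a bromine atom on C4, while C8 is a methylene end and C6 bears one hydrogen. The step drawn here, read from left to right, is a 1,3-dipolar cycloaddition of an azomethine imine to an alkyne. The azomethine imine is an open chain in which N1 and N9 are bonded to each other and N9 is doubly bonded to C8. As drawn, N1 carries the formal negative charge and N9 the formal positive charge. N1 is bonded directly to the carbonyl carbon of the ester group, and that carbonyl carbon also carries a methoxy group. N9 carries its methyl group and no hydrogen. C8 carries two hydrogens and has N9 as its one heavy neighbour. The alkyne is a small molecule of two carbons: C4 and C6 are joined by a triple bond, with bromine on C4 and hydrogen on C6. Its two ends differ as drawn, and the reaction as written joins each of them to a particular end of the azomethine imine.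

Each new bond links an end of the three-atom chain N1, N9, C8 to an end of the two-atom unit C4, C6. C8-C4 forms between the methylene end and the bromine-bearing alkyne carbon. N1-C6 forms between the ester-bearing nitrogen and the hydrogen-bearing alkyne carbon. C8-N9 drops to a single bond. C4-C6 drops to a double bond. Two bonds form, and none breaks. The nitrogen-nitrogen bond stays in place, as do the carbon-bromine bond and the ester group, and the drawn product carries no formal charges.

The product holds a five-membered ring. Going round it from N1, the sequence runs through N9, C8, C4 and C6 and back to N1. The ester group on N1 and the methyl group on N9 stand on adjacent ring atoms. C8 is now a ring methylene lying between N9 and C4. C4 keeps its bromine and C6 keeps its hydrogen, and C6 is the ring neighbour of N1.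

Energies are electronic, at B3LYP-D3(BJ)/def2-SVP in the gas phase, counted from the complex of the two partners; how far a bond has come means the share made of its change in Wiberg bond order between the path's two ends. The barrier comes to 7.9 kcal/mol, the reaction energy to -66.5 kcal/mol. The saddle point has C8-C4 at 2.36 Å (bond order 0.24) and N1-C6 at 2.27 Å (bond order 0.24). At the saddle point the two forming bonds have come 23% of their way on the mean; its class, 57 steps computed alike, has a median of 24%, with eight of ten from 23% to 26%: this step lies at the lower edge of that span. These steps split at their median reaction energy, -58.7 kcal/mol: the more downhill half has its saddle points at a median of 24%, the other half at 25%: in this class the two halves do not part clearly; this step is of the more downhill half. Its class beside two others computed alike, in the order of their median reaction energies; each gives that median and the median of how far the bonds have come at the saddle points: this step's own class, 57 steps: -58.7 kcal/mol, 24%; 32 steps of the kind a cycloreversion of a primary ozonide to a carbonyl oxide and a carbonyl compound: -10.1 kcal/mol, 54%; 73 steps of the kind a 1,5-shift of an acyl group between the two oxygens of an enol ester of a 1,3-dicarbonyl compound: +0.3 kcal/mol, 50%.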